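A: Take what the forecaster could see: the drawn reactant `C[O:6][C:1](C)(O)[C:7](C)(C)[OH:2]`, the drawn product `C[O:6][C:7](C)(C)[C:1](C)(O)[OH:2]`, the list of changing bonds, and the level and medium. It saw no geometry of the saddle point and no energy.

B: Then read me the structures.

A: In the reactant C1 bears the methoxy oxygen O6, a methyl group and a hydroxyl group. Its neighbour C7 bears two methyl groups and the hydroxyl oxygen O2. In the product the two oxygens have changed places. C1-O6 breaks and C7-O2 breaks. C1-O2 forms and C7-O6 forms. The four reacting atoms make a ring of four.

B: How did the forecaster get from there to a barrier?

A: The forecaster reasoned that two strong carbon-oxygen bonds would have to stretch before the new ones could pay anything back. It thought that such a four-centre exchange should be disfavoured by symmetry. The forecaster argued that the methyl groups would steady positive character on the two carbons, and that the lone pairs of the oxygens would do the same. It expected these effects to take something off the height.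

B: And the look of the transition state?

A: The forecaster judged that both sides keep two oxygens on one carbon, so it expected almost no energy difference between them. From that it expected a central transition state. It pictured both breaking bonds stretched together, and it guessed C7-O2 to be the longer of the two.

B: Now the calculation. What do the four distances look like?

A: The saddle point shows C1-O2 at 2.08 Å and C7-O6 at 1.98 Å and C1-O6 at 2.08 Å and C7-O2 at 2.02 Å at the transition state. The guess that C7-O2 would be the longer breaking bond did not hold.

B: And how much bonding is in those contacts? Say what the quantities mean.

A: A word on definitions: the charges are IAO charges and the bond orders are of Wiberg's kind, in the IAO basis, at B3LYP-D3(BJ)/def2-SVP on the data set's geometries. For the breaking pair the calculation gives a bond order of 0.25 for C1-O6 at the transition state and a bond order of 0.34 for C7-O2. For the forming pair it gives a bond order of 0.26 for C1-O2 and a bond order of 0.35 for C7-O6.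

B: How far has each bond come?

A: On the breaking bonds: C1-O6 has made 75% of its change in bond order, and C7-O2 has made 65% of its change in bond order. On the forming bonds: C1-O2 has made 24% of its change in bond order, and C7-O6 has made 35% of its change in bond order. Over the whole ring, on average the four forming and breaking bonds stand at 50% of their change in bond order.

B: Where does the charge sit?

A: The calculation puts a charge of 0.44 e on C1 and a charge of 0.25 e on C7. The oxygens carry a charge of -0.56 e on O6 and a charge of -0.75 e on O2.

B: Then the energies. By what convention?

A: The convention is this: barriers are counted from the reactant as the data set optimised it on its own; unless something else is named they are given in electronic energy, in the gas phase, at B3LYP-D3/TZVP. Bond orders and charges are ours, at B3LYP-D3(BJ)/def2-SVP on the geometries of the RGD1 data set; the energies are that set's own, at B3LYP-D3/TZVP; the set assigned the saddle point to this reaction with a trained classifier, and it reports no path followed from it at a DFT level. The calculation gives a barrier in electronic energy at B3LYP-D3/TZVP in the gas phase (above the reactant as the data set optimised it on its own) that comes to 70.0 kcal/mol.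

B: And between the two sides?

A: The calculation gives a -2.3 kcal/mol reaction energy in electronic energy at B3LYP-D3/TZVP in the gas phase (between the molecules of the two sides, each as the data set optimised it on its own). For the back reaction it gives a reverse barrier of 72.3 kcal/mol in electronic energy at B3LYP-D3/TZVP in the gas phase (above the product as the data set optimised it on its own).

B: Go through the items one at a time. The barrier?

A: On the barrier: the blind forecast of 55.0 kcal/mol for the barrier in electronic energy at B3LYP-D3/TZVP in the gas phase (above the reactant as the data set optimised it on its own) was 15.0 kcal/mol too low.

B: The position of the transition state?

A: On the position: the blind forecast that the transition state would be central holds: the transition state is central.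

B: The bond to the methoxy oxygen?

A: On C1-O6: the blind forecast of 1.95 Å for C1-O6 at the transition state was 0.13 Å too short, which counts as a hit.

B: And the bond to the hydroxyl oxygen?

A: On C7-O2: the forecast of 2.00 Å for C7-O2 was 0.02 Å too short, which counts as a hit.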